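In `COC(OC)[C@H:3]1[CH2:2][C:1](C(F)(F)F)=[N:9]1>>COC(OC)/[CH:3]=[N:9]\[C:1](C(F)(F)F)=[CH2:2]`, the bond that has to break is C2-C3, and no new bond is drawn between atoms that were apart. Around the ring the drawing also moves the double bond: C2-C1 rises to a double bond, N9-C3 rises to a double bond, and C1-N9 drops to a single bond. The reactant is a four-membered ring of C1, C2, C3 and N9, with the trifluoromethyl group on C1 and the dimethoxymethyl group on C3. The product is an open chain, with N9 standing between C3 and C1 and with C2 as a methylene end on C1. The step drawn here, read from left to right, is a four-electron ring opening of a 1-azetine.

The saddle point of this step and the minima on both sides were optimised at B3LYP-D3(BJ)/def2-SVP in the gas phase, and every other level here is a single point on those same geometries. How high does the barrier for breaking C2-C3 come out at that level? How far does the number differ at the other levels, taken one functional after another and one basis set after another? And where does the product lie relative to the reactant at each of them? Energies are given in electronic energy at B3LYP-D3(BJ)/def2-SVP in the gas phase and a barrier is counted from the reactant at its lowest located minimum, unless something else is named.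

The shifts come first, each counted from the geometry's own level. In the same basis set, from B3LYP-D3(BJ)/def2-SVP to B3LYP/def2-SVP//B3LYP-D3(BJ)/def2-SVP the barrier, counted from the reactant at its lowest located minimum, rises by 1.6 kcal/mol; both barriers are in electronic energy in the gas phase. With another functional and another basis set, from B3LYP-D3(BJ)/def2-SVP to M06-2X/6-311+G(d,p)//B3LYP-D3(BJ)/def2-SVP the barrier, counted from the reactant at its lowest located minimum, rises by 3.4 kcal/mol; both barriers are in electronic energy in the gas phase. With a third functional on that basis set, from B3LYP-D3(BJ)/def2-SVP to ωB97X-D/6-311+G(d,p)//B3LYP-D3(BJ)/def2-SVP the barrier, counted from the reactant at its lowest located minimum, rises by 5.7 kcal/mol; both barriers are in electronic energy in the gas phase. With this third functional on the remaining basis set of the series, from B3LYP-D3(BJ)/def2-SVP to ωB97X-D/def2-TZVP//B3LYP-D3(BJ)/def2-SVP the barrier, counted from the reactant at its lowest located minimum, rises by 5.6 kcal/mol; both barriers are in electronic energy in the gas phase.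

With the shifts in hand, the barriers can be set down level by level. The barrier in electronic energy above the reactant at its lowest located minimum in the gas phase, always with the saddle point and the minima on both sides as optimised at B3LYP-D3(BJ)/def2-SVP, comes to 35.5 kcal/mol at B3LYP-D3(BJ)/def2-SVP, 37.1 kcal/mol at B3LYP/def2-SVP, 38.9 kcal/mol at M06-2X/6-311+G(d,p), 41.2 kcal/mol at ωB97X-D/6-311+G(d,p) and 41.1 kcal/mol at ωB97X-D/def2-TZVP.

Now the two ends of the path. The geometry's own level carries a reaction energy of -3.7 kcal/mol between the reactant and the product, each at its lowest located minimum, in electronic energy at B3LYP-D3(BJ)/def2-SVP in the gas phase. In the same order of levels, the next entry is a reaction energy of -3.0 kcal/mol between the reactant and the product, each at its lowest located minimum, in electronic energy at B3LYP/def2-SVP//B3LYP-D3(BJ)/def2-SVP in the gas phase. For the third and fourth levels of the series the calculation has a reaction energy of -0.5 kcal/mol between the reactant and the product, each at its lowest located minimum, in electronic energy at M06-2X/6-311+G(d,p)//B3LYP-D3(BJ)/def2-SVP in the gas phase and a reaction energy of 1.3 kcal/mol between the reactant and the product, each at its lowest located minimum, in electronic energy at ωB97X-D/6-311+G(d,p)//B3LYP-D3(BJ)/def2-SVP in the gas phase. The series closes with a reaction energy of 0.5 kcal/mol between the reactant and the product, each at its lowest located minimum, in electronic energy at ωB97X-D/def2-TZVP//B3LYP-D3(BJ)/def2-SVP in the gas phase.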